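The forecaster thought at once of a sigmatropic shift of the Claisen type. I follow that thought before I look at any number. The starting molecule is `CCOC(=O)[C@H:1]([CH:5]=[CH2:6])[O:9][C:7](OC)=[CH2:4]`. The labelled atoms C1, C5, C6, C4, C7 and O9 are the ones that react. O9-C1 breaks. C4-C6 forms. C7-O9 rises to a double bond, and C1-C5 rises to a double bond. C4-C7 drops to a single bond, and C5-C6 drops to a single bond. What comes out is `CCOC(=O)/[CH:1]=[CH:5]/[CH2:6][CH2:4][C:7](OC)=[O:9]`. The path in question runs through a boat, s-cis.

Now the reasoning toward the guesses. The forecaster reasoned that the methoxy group on C7 would push electron density toward the growing carbon-oxygen double bond and weaken O9-C1. It reasoned that this should bring the barrier below that of a plain allyl vinyl ether. The forecaster thought the ester group on C1 would help as well, through conjugation with the developing C1-C5 double bond. Against this, the boat was expected to cost extra over a chair, and the s-cis ester was expected to add a further penalty. The forecaster concluded that the barrier should be the chair's value plus that surcharge. On geometry, the forecaster pictured bond breaking running somewhat in front of bond making. The breaking bond should then be clearly stretched, and the forming bond should still be long. The forecaster judged that both bonds would stand about midway in their change, so that the saddle point would be central.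

I commit to that and go to the optimised saddle point. The reacting atoms form a ring of six atoms there, in the boat. It carries a single imaginary frequency of 415i cm-1. I take the forming bond, and the structure has C4-C6 measuring 2.71 Å at the transition state. The forecast of 2.30 Å for C4-C6 was 0.41 Å too short. For scale, the finished bond is C4-C6 measuring 1.54 Å at the product end of the path. Next the breaking bond. It begins as O9-C1 measuring 1.43 Å at the reactant end of the path. At the saddle point I find O9-C1 measuring 1.86 Å at the transition state. On this second distance, the forecast of 2.05 Å for O9-C1 was 0.19 Å too long.

What moves in the imaginary mode? O9-C1 makes up 77% of the stretching of the two forming and breaking bonds in the imaginary mode.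

Now the height. One convention to fix: what follows is free energy (harmonic, 1 atm) at ωB97M-V/def2-TZVP on geometries from B3LYP-D3(BJ)/def2-SVP in the gas phase wherever nothing else is named, with each barrier counted from the reactant at its lowest located minimum. The climb comes out as a barrier in free energy (harmonic, 1 atm) above the reactant at its lowest located minimum at ωB97M-V/def2-TZVP//B3LYP-D3(BJ)/def2-SVP in the gas phase that comes to 24.7 kcal/mol. The blind forecast of 29.0 kcal/mol for the barrier in free energy (harmonic, 1 atm) above the reactant at its lowest located minimum at ωB97M-V/def2-TZVP//B3LYP-D3(BJ)/def2-SVP in the gas phase was 4.3 kcal/mol too high. Across the whole step the calculation gives a reaction energy of -40.0 kcal/mol in free energy (harmonic, 1 atm) between the separate, relaxed molecules of the two sides at ωB97M-V/def2-TZVP//B3LYP-D3(BJ)/def2-SVP in the gas phase.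

The remaining question is how far along the saddle point sits. I need a yardstick: by bond order is meant the Wiberg bond order in the IAO basis, by charge the IAO charge, at B3LYP-D3(BJ)/def2-SVP. Bond by bond, O9-C1 has covered 47% of the way to its product bond order at the transition state, and C4-C6 has covered 18% of the way to its product bond order. Averaged, the two forming and breaking bonds have made 33% of their change in bond order on average. As for where that places the saddle point, the blind forecast that the transition state would be central does not hold: the saddle point is early.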